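I start from the drawing: `O=c1o[cH:1][cH:2][c:3](-c2ccccc2)[cH:6]1.CS[C:9]#[CH:7]>>CS[C:9]1=[CH:7][C@@H:6]2C(=O)O[C@H:1]1[CH:2]=[C:3]2c1ccccc1`. C6 sits next to the carbonyl carbon. C1 sits next to the ring oxygen. C3 carries the phenyl group. On the alkyne, C9 carries the methylthio group and C7 carries a hydrogen. Two bonds form: C6-C7 and C1-C9. So C7 ends up on C6, and C9 ends up on C1. I read the product too. C1 and C6 are its two bridgehead carbons. Three bridges link them: C2 and C3, C7 and C9, and the ring oxygen with the carbonyl carbon. A double bond stands between C2 and C3, and another between C7 and C9. I commit to that reading.

The step drawn here, read from left to right, is a Diels-Alder reaction of a 2-pyrone with an alkyne.

Now the forecaster's reasoning. The forecaster reasoned that no stable intermediate could survive here. It expected one transition state and one stage. The forecaster reasoned that the methylthio group would push density onto C7. The forecaster reasoned that the carbonyl group would draw density away from C6, and so mistook C6 for the electrophilic end of the diene, which in this pyrone is C1. It expected C7 to reach C6 first, with C1-C9 trailing. The forecaster expected the transition state to sit roughly midway between the two ends. The forecaster argued that an alkyne should be a poor partner for this ring. It reasoned that the ring would have to sacrifice some stabilization. The forecaster guessed a barrier from these costs.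

I turn to the calculation. The level is B3LYP-D3(BJ)/def2-SVP in the gas phase and the energies are given in electronic energy, unless something else is named; a barrier is counted from the complex of the two partners. By bond order is meant the Wiberg bond order in the IAO basis.

Where does the transition state lie? The transition state lies at 41% of the stretch of the path in which the bonds change. The atoms to watch there are C6, C7, C1 and C9. 41% into the stretch of the path in which the bonds change, the electronic energy at B3LYP-D3(BJ)/def2-SVP in the gas phase stands at 23.9 kcal/mol above the complex of the two partners; C6-C7 is 2.15 Å long (bond order 0.36), C1-C9 is 2.33 Å long (0.28).

Now the position of this saddle point. The blind forecast that the transition state would be central does not hold: judged by how far the bond changes have come at the transition state, 33% on average (under 40% early, over 60% late), the transition state is early; the per cent of the stretch says where it lies on the way, which is another measure.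

Next, the height of the climb. The calculation has two values for it. One is a 26.3 kcal/mol barrier in electronic energy above the complex of the two partners at ωB97M-V/def2-TZVP//B3LYP-D3(BJ)/def2-SVP in the gas phase. The other is a 23.9 kcal/mol barrier in electronic energy above the complex of the two partners at B3LYP-D3(BJ)/def2-SVP in the gas phase. The blind forecast of 26.0 kcal/mol for the barrier in electronic energy above the complex of the two partners at B3LYP-D3(BJ)/def2-SVP in the gas phase was 2.1 kcal/mol too high.

Do the two new bonds change together or one after the other? The blind forecast that C6-C7 would change before C1-C9 along the path has the numbers leaning its way: they put C6-C7 ahead, though not by enough on every measure for a firm call. I note where each new bond stands on the stretch. C6-C7 is half changed at 49% of the stretch of the path in which the bonds change, and C1-C9 is half changed at 56% of that stretch.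

How many stages does the path run in? The blind forecast that the path would run in one stage holds: along the path the bonds change in one stage.

Then I return to C6-C7 and C1-C9 once more. 77% into the stretch of the path in which the bonds change, the electronic energy at B3LYP-D3(BJ)/def2-SVP in the gas phase stands at 1.5 kcal/mol above the complex of the two partners; C6-C7 is 1.76 Å long (bond order 0.83), C1-C9 is 1.93 Å long (0.74).

The point at 77% of that stretch is not the path's end: its energy stands 34.0 kcal/mol above the minimum at the product end of the path. The calculation gives a reaction energy of -32.5 kcal/mol in electronic energy between the minima at the two ends of the path at B3LYP-D3(BJ)/def2-SVP in the gas phase.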